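`C[C:4](=[O:9])[C:5](c1ccccn1)=[C:8]=[O:6].[CH:3]#[CH:2]>>C[c:4]1[o:9][cH:3][cH:2][c:8](=[O:6])[c:5]1-c1ccccn1`

`CCC[C:5](=[C:8]=[O:6])[C:4](C)=[O:9].[CH:3]#[CH:2]>>CCC[c:5]1[c:8](=[O:6])[cH:2][cH:3][o:9][c:4]1C`

The pair shown is made of two reactions of a single class: from left to right as drawn, a [4+2] cycloaddition of an alpha-oxoketene with an alkyne to a 4H-pyran-4-one each time.

Same in the 2-pyridyl member and the propyl member: the partner on the left, the two-carbon alkyne with C3 and C2, and the core of the alpha-oxoketene, where C4 carries a methyl group and a double bond to O9, and C5 joins C4 to the ketene unit of C8 and O6. Left-hand side of each: these two separate molecules. Right-hand side of each: one molecule, a six-membered ring running O9, C3, C2, C8, C5, C4, with O6 outside the ring on C8. New on the right: O9-C3 and C8-C2, the two bonds that form. Gone from the left: the double bonds O9-C4 and C5-C8, each of which drops to a single bond, and the triple bond C3-C2, now a double bond. C4-C5 rises to a double bond. The one group that changes is the substituent on C5: in the 2-pyridyl member a pyridine ring, bound through its carbon next to the ring nitrogen, and in the propyl member a straight propyl chain, bound through its end carbon. On each side of the reaction it sits on C5, an atom whose bonds change, next to C4 and to C8, which takes one of the new bonds.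

Only the kind of energy changes; level and medium stay B3LYP-D3(BJ)/def2-SVP and the gas phase; reaction energies are ranked with their signs, the more negative being the lower, and not ranked at 1.0 kcal/mol or less apart; reactants and products keep the structures optimised at B3LYP-D3(BJ)/def2-SVP, where their harmonic frequencies are computed as well; either member's reaction energy is a difference between the separate, relaxed molecules of the two sides: right-hand side less left-hand side; in the zero-point-corrected energy each molecule's electronic energy is raised by the zero-point energy of its harmonic vibrations.

The reaction energies in electronic energy are -62.9 kcal/mol (the 2-pyridyl member) and -65.8 kcal/mol (the propyl member); the difference comes to 2.9 kcal/mol, and the lower value belongs to the propyl member.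

The 2-pyridyl member has a reaction energy of -56.7 kcal/mol in the zero-point-corrected energy, the propyl member one of -59.4 kcal/mol, so that the propyl member lies 2.7 kcal/mol lower.

The propyl member's reaction energy less the 2-pyridyl member's equals the energy of an exchange on paper, in which the propyl member's reaction runs forwards and the 2-pyridyl member's backwards.

The 2-pyridyl member's reaction energy shifts by +6.2 kcal/mol between electronic energy and the zero-point-corrected energy; the propyl member's shifts by +6.4 kcal/mol; the difference was -2.9 kcal/mol and becomes -2.7 kcal/mol: a change of 0.2 kcal/mol.

For 333 pairs from 229 reactions of the class, a reaction energy shifts by 5.6 kcal/mol in the median, a difference by 0.1 kcal/mol (sizes only); eight in ten differences change by 0.3 kcal/mol at most; for the 217 pairs that can be ranked in electronic energy, the ranking in the zero-point-corrected energy is the same in 214, reversed in none and too close to call in 3; this pair is part of that count.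

For a pair of the class that was not counted, no correction is applied: the difference in electronic energy is taken over in the zero-point-corrected energy, and eight times out of ten that misses by 0.3 kcal/mol or less; the ranking is kept in 214 of 217 ranked pairs; one reaction energy alone shifts by 5.6 kcal/mol in the median, at least double the 0.1 kcal/mol of a difference; what is measured is the change of the kind of energy, not the error of the harmonic treatment.

This pair: a change of 0.2 kcal/mol in the difference, within the 0.3 kcal/mol that covers eight pairs in ten; in electronic energy as in the zero-point-corrected energy, the lower reaction energy belongs to the propyl member.

How often such an estimate holds was counted on some computed cases of the class; for further cases it may hold less often.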